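`C/[N:1]=[N+:2](\C)[N-:7]C(=O)C(F)(F)F.CC[C:8]#[C:3]C`

Two bonds have to be made, N1-C3 and N7-C8, and no bond has to be broken outright in the step drawn as `C/[N:1]=[N+:2](\C)[N-:7]C(=O)C(F)(F)F.CC[C:8]#[C:3]C>>CC[C:8]1=[C:3](C)[N:1](C)[N:2](C)[N:7]1C(=O)C(F)(F)F`. A sceptic checks the drawing atom by atom. N1 and N2 each carry a methyl group, N2 bears the formal plus charge, and N7 bears the formal minus charge and the trifluoroacetyl group. C3 carries a methyl group and C8 an ethyl group. In the product N1-N2 drops to a single bond and C3-C8 drops to a double bond, and the drawn ring holds five atoms: N1, N2, N7, C8 and C3. The step drawn here, read from left to right, is a 1,3-dipolar cycloaddition of an azimine to an alkyne.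

At the saddle point the reacting atoms form a ring of five atoms. The saddle point and the minima on both sides were optimised at B3LYP-D3(BJ)/def2-SVP, and every other level here is a single point on those geometries. What has to be known before any number is trusted? How high is the barrier at the level of the geometries, what is the reaction energy there, and how far do both numbers differ at other levels?

The level is B3LYP-D3(BJ)/def2-SVP in the gas phase and the energies are given in electronic energy, unless something else is named; a barrier is counted from the separated molecules. For the barrier, the calculation finds a 6.8 kcal/mol barrier in electronic energy above the separated molecules at B3LYP-D3(BJ)/def2-SVP in the gas phase. The reaction itself comes with a -65.3 kcal/mol reaction energy in electronic energy between the separate, relaxed molecules of the two sides at B3LYP-D3(BJ)/def2-SVP in the gas phase.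

A sceptic then asks for a single point at a second level. It returns a 12.4 kcal/mol barrier in electronic energy above the separated molecules at M06-2X/6-311+G(d,p)//B3LYP-D3(BJ)/def2-SVP in the gas phase. For the two sides of the reaction it returns a -62.8 kcal/mol reaction energy in electronic energy between the separate, relaxed molecules of the two sides at M06-2X/6-311+G(d,p)//B3LYP-D3(BJ)/def2-SVP in the gas phase. How large is the shift in the barrier? Going from B3LYP-D3(BJ)/def2-SVP to M06-2X/6-311+G(d,p)//B3LYP-D3(BJ)/def2-SVP, in electronic energy in the gas phase, raises the barrier, counted from the separated molecules, by 5.6 kcal/mol.

One more level remains to be examined, with the same two questions. On the same geometries the calculation yields a 12.1 kcal/mol barrier in electronic energy above the separated molecules at PBE0-D3(BJ)/def2-TZVP//B3LYP-D3(BJ)/def2-SVP in the gas phase. The reaction comes with a -63.0 kcal/mol reaction energy in electronic energy between the separate, relaxed molecules of the two sides at PBE0-D3(BJ)/def2-TZVP//B3LYP-D3(BJ)/def2-SVP in the gas phase. And the shift in the barrier? Going from B3LYP-D3(BJ)/def2-SVP to PBE0-D3(BJ)/def2-TZVP//B3LYP-D3(BJ)/def2-SVP, in electronic energy in the gas phase, raises the barrier, counted from the separated molecules, by 5.2 kcal/mol.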